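The forecaster thought at once of a single cyclic shift. It pictured six atoms moving in one ring, and it expected the chair form of that ring to carry the reaction.

What do the drawn structures say? The reactant is `N#CC/[CH:9]=[CH:7]\[O:2][CH2:8][CH:5]=[CH2:1]` and the product is `N#CC[C@@H:9]([CH2:1][CH:5]=[CH2:8])[CH:7]=[O:2]`. O2 links the two parts of the reactant, bonded to C7 on one side and to C8 on the other. C9 bears the cyanomethyl group, and C1 is the open methylene end of the allyl part. O2-C8 breaks. C9-C1 forms. C7-O2 rises to a double bond, and so does C8-C5. C9-C7 drops to a single bond, and so does C5-C1. C9 ends up as the one stereocentre of the aldehyde.

How high would the barrier be? The forecaster reasoned that the cyanomethyl group on C9 is a saturated carbon with a remote cyano group, so that it should offer no conjugative help to developing partial charges. It thought the unsubstituted allyl part would neither speed nor hinder the breaking side. A barrier close to that of the unsubstituted parent ether was therefore expected, perhaps slightly below it. The forecaster argued for that small correction because the new bond would form at a carbon that already carries an alkyl group and because the carbonyl bond should stabilise the product.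

How would the two reacting bonds look at the saddle point? The forecaster expected the breaking carbon-oxygen bond to be stretched further from its normal value than the forming carbon-carbon bond would be from its final one. It reasoned that the lone pairs on oxygen would begin to build the carbonyl group early. It guessed one distance for each of the two bonds on these lines.

Where on the path would the saddle point lie? The forecaster judged that both reacting sites should be roughly midway in bond order, so it expected a central transition state.

Now the calculation, geometry to begin with. The reacting atoms form a ring of six in a chair, and the path has a single stage. The new bond ends as C9-C1 at 1.55 Å at the product end of the path. The optimised saddle point has C9-C1 at 2.41 Å at the transition state. For this distance, the forecast of 2.27 Å for C9-C1 is 0.14 Å shorter than the calculated value and counts as a hit.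

The ether bond starts as O2-C8 at 1.43 Å at the reactant end of the path. In the same saddle-point structure one finds O2-C8 at 1.97 Å at the transition state. The forecast of 1.93 Å for O2-C8 is 0.04 Å shorter than the calculated value and counts as a hit. The guess that the breaking bond would be the more stretched does not hold, however: C9-C1 is further from its final length than O2-C8 is from its starting one.

What does the climb cost? A convention is needed here: barriers are counted from the reactant at its lowest located minimum; unless something else is named they are given in electronic energy, in the gas phase, at B3LYP-D3(BJ)/def2-TZVP//B3LYP-D3(BJ)/def2-SVP. The rearrangement has a barrier in electronic energy above the reactant at its lowest located minimum at B3LYP-D3(BJ)/def2-TZVP//B3LYP-D3(BJ)/def2-SVP in the gas phase that comes to 23.7 kcal/mol. On the height, the blind forecast of 28.0 kcal/mol for the barrier in electronic energy above the reactant at its lowest located minimum at B3LYP-D3(BJ)/def2-TZVP//B3LYP-D3(BJ)/def2-SVP in the gas phase lies 4.3 kcal/mol over the calculated value. Across the whole step the calculation gives a reaction energy of -18.2 kcal/mol in electronic energy between the separate, relaxed molecules of the two sides at B3LYP-D3(BJ)/def2-TZVP//B3LYP-D3(BJ)/def2-SVP in the gas phase.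

How far have the bonds come at the top? For what follows, charges are IAO charges and bond orders are Wiberg bond orders in the IAO basis, at B3LYP-D3(BJ)/def2-SVP. The two reacting bonds show a bond order of 0.29 for C9-C1 at the transition state and a bond order of 0.40 for O2-C8. Counted as progress, C9-C1 has covered 29% of the way to its product bond order, while O2-C8 has covered 56% of the way to its product bond order. The ring as a whole has a synchronicity of 0.69 at the transition state, and on average the two forming and breaking bonds stand at 43% of their change in bond order at the transition state. As to the place of the saddle point on the path, the blind forecast that the transition state would be central holds: the saddle point is central.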